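Which bonds have to be made and broken, between which labelled atoms, in `O=[C:4]=[CH:6]/[CH:2]=[CH:1]\[CH:8]=[CH:5]/c1ccoc1>>O=[C:4]1[CH:6]=[CH:2][CH:1]=[CH:8][C@@H:5]1c1ccoc1`, and what does the barrier of this step say for a next step of its class?

As drawn, from left to right, this step is a six-electron ring closure of a dienylketene to a cyclohexa-2,4-dienone.

One bond has to be made, C4-C5, and no bond breaks outright. The reactant is an open chain of six carbons, running C4, C6, C2, C1, C8, C5, and the new bond joins its two ends. C4 is the ketene carbon, with a double bond to oxygen and a double bond to C6. C5 is the terminal alkene carbon, and it bears one hydrogen and a furan ring, attached through the ring carbon next but one to the ring oxygen. The C2-C1 double bond is drawn cis, with C6 and C8 on the same side. C4-C6 drops to a single bond, C6-C2 rises to a double bond, C2-C1 drops to a single bond, C1-C8 rises to a double bond, and C8-C5 drops to a single bond. The product holds a new six-membered carbon ring, in which C4 is a ketone carbon and C5 a stereocentre bearing hydrogen and the furan ring.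

Barriers from the reactant at its lowest located minimum, in electronic energy, in the gas phase, on geometries optimised at B3LYP-D3(BJ)/def2-SVP. This step's barrier is 19.4 kcal/mol at M06-2X/def2-TZVP and 18.5 kcal/mol at ωB97M-V/def2-TZVP: it moves by -0.9 kcal/mol. Among the 115 steps of its class computed alike the median move is -0.7 kcal/mol; between -1.1 kcal/mol and -0.4 kcal/mol lie eight of ten: this step lies inside that span. For a next step computed alike expect the barrier at ωB97M-V/def2-TZVP within 0.4 kcal/mol of its barrier at M06-2X/def2-TZVP plus the class's median: eight of ten or more of the counted steps lay inside. If nothing is added, this step's barrier at M06-2X/def2-TZVP is 0.9 kcal/mol off the one at ωB97M-V/def2-TZVP; with the median added the sum reads 18.7 kcal/mol and misses by 0.2 kcal/mol: within the allowance. The 115 steps counted do not include this step.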